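Look at the reactant `C/[C:2](N)=[N:9]/[CH:5](C)[OH:7]` and read off what sits where. C2 carries a methyl group and an amino group and is doubly bonded to N9. N9 is singly bonded to C5, and C5 carries a hydrogen, a methyl group and the hydroxyl oxygen O7. Now look at the product `C[C:2](N)(/[N:9]=[CH:5]\C)[OH:7]`. There O7 sits on C2, beside the methyl and amino groups, and the double bond stands between N9 and C5.

Which bonds have to change? C2-O7 forms and C5-O7 breaks. C2-N9 drops to a single bond, and C5-N9 rises to a double bond. The whole hydroxyl group changes its carbon, and the four reacting atoms C2, N9, C5 and O7 make a ring of four atoms at the saddle point.

What would you expect from the drawings alone? A forecaster who saw only the structures reasoned that a lone pair on O7 could reach for C2 while the old bond to C5 gives up its electrons. It thought that C5 should be supported by the lone pair on N9 once its bond to oxygen loosens. The forecaster judged C2 a poor acceptor until its double bond to N9 is substantially disturbed. So it expected the breaking bond to be stretched beyond a normal single bond, and it expected the forming bond to stay the longer of the two. In bond orders, the forecaster reasoned that the old bond would have lost more than the new one had gained.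

How long are the two carbon-oxygen contacts in the calculated geometry? C2-O7 at the transition state, 2.30 Å, is longer than C5-O7, 2.18 Å. For the forming bond, the blind forecast of 2.05 Å for C2-O7 at the transition state came out 0.25 Å too short. For the breaking bond, the forecast of 1.90 Å for C5-O7 came out 0.28 Å too short.

Lengths tell you only part of it, and you also want to know how much bonding is left. A word on definitions: bond orders are Wiberg bond orders in the IAO basis and charges are IAO charges, at B3LYP-D3(BJ)/def2-SVP on the data set's geometries. The calculation gives a bond order of 0.24 for C2-O7 at the transition state and a bond order of 0.32 for C5-O7. On how far each has come: C2-O7 has made 25% of its change in bond order, and C5-O7 has made 69% of its change in bond order. On which bond is further along: the blind forecast that C5-O7 would be further along than C2-O7 at the transition state holds: at the transition state, C5-O7 is further along than C2-O7. What about the two bonds to nitrogen? The calculation gives a bond order of 1.24 for C2-N9 at the transition state and a bond order of 1.56 for C5-N9. Where does the charge sit? The calculation puts -0.81 e on O7, with 0.40 e on C2 and 0.16 e on C5. Does the saddle point look like one side or the other? Averaged, the two forming and breaking bonds have made 47% of their change in bond order on average, and the transition state is central.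

Now the energies. The forecaster reasoned that the amino group's conjugation with the double bond would be lost in the product. It expected a four-centre shift with that loss to be costly.

The convention comes next: unless something else is named, an energy here is an electronic energy at B3LYP-D3/TZVP in the gas phase, and a barrier is counted from the reactant as the data set optimised it on its own. The energies are the RGD1 data set's own, at B3LYP-D3/TZVP; the set assigned the saddle point to this reaction with a trained classifier and reports no path followed from it at a DFT level; bond orders and charges are ours, at B3LYP-D3(BJ)/def2-SVP on the data set's geometries. How high is the climb? The calculation gives a barrier of 61.9 kcal/mol in electronic energy at B3LYP-D3/TZVP in the gas phase (above the reactant as the data set optimised it on its own). On that number, the blind forecast of 44.0 kcal/mol for the barrier in electronic energy at B3LYP-D3/TZVP in the gas phase (above the reactant as the data set optimised it on its own) came out 17.9 kcal/mol too low. How do the two sides compare? The calculation gives a reaction energy of 13.4 kcal/mol in electronic energy at B3LYP-D3/TZVP in the gas phase (between the molecules of the two sides, each as the data set optimised it on its own). For the way back, the calculation gives a reverse barrier of 48.5 kcal/mol in electronic energy at B3LYP-D3/TZVP in the gas phase (above the product as the data set optimised it on its own).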